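What could the forecaster see, and what could it not? It saw the structures and the bonds that change, and it saw no length, no energy and no bond order. The reaction as drawn is `CC(C)[N@@H+:4](Cc1cc2cc3c(cc2n1C)COCc1c-3[nH]c(=O)c(C(=O)O)c1O)[C@@:3](Oc1ccccc1)(OC(C)(C)C)[O-:11].[c:9]1([nH:2]cccc1)=[O:7]>>c12c(cc3c(c1)n(C)c(c3)C[N:4]([C@@:3]([OH:11])(Oc1ccccc1)OC(C)(C)C)C(C)C)-c1c(COC2)c(c(c([nH]1)=O)C(O)=O)O.[n:2]1cccc[c:9]1[OH:7]`. What happens here is a proton relay through 2-pyridone that turns a zwitterionic tetrahedral adduct into the neutral form. In the reactants N4 bears H4 and a positive charge, O11 on C3 bears a negative charge, and N2 of the pyridone bears H2. O11-H2 and H4-O7 form; N4-H4 and N2-H2 break. Three things then have to be known: what is the barrier, how long is N2-H2 in the transition state, and how long is H4-O7 there?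

Take the barrier. The forecaster reasoned that charge separation across N4 and C3 would be very costly in the gas phase. It expected nothing to stabilise the alkoxide or the ammonium. The forecaster reasoned that the step would mainly collapse this separation, and it concluded that the barrier should be small.

Now the two lengths. The forecaster reasoned that the alkoxide at O11 would be the driving force, so H2 should move first. It expected N2-H2 to be clearly stretched at the transition state. The forecaster judged that a neutral carbonyl oxygen alone would be a poor base. It expected H4-O7 to remain somewhat long because H4 would stay partly attached to N4.

What can test all this? Before any figure, a word on its footing: the measure is gas-phase electronic energy, from the path's first minimum; at the start of the path the molecules lie together as a single complex. Both geometries and energies rest on OrbMol v2 (a neural network potential).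

How high does the barrier lie, then? The calculation gives a barrier that comes to 7.4 kcal/mol. The blind guess of 3.5 kcal/mol for the barrier lay 3.9 kcal/mol too low. And what is the balance of the step? It comes to a reaction energy of 0.5 kcal/mol from one end of the path to the other, with the products together as one complex. The barrier starts from one conformer and arrangement of the partners, and a lower one is not ruled out.

Next comes the geometry, and a stretched bond means nothing without a reference. The reactant has an N4-H4 distance of 1.04 Å in the path's first minimum and N2-H2 at 1.04 Å at the reactant end of the path. The product has an O11-H2 distance of 1.00 Å at the path's end and H4-O7 at 1.00 Å at the path's end.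

A length alone is one measure, and a second one is available for the saddle point. Wiberg bond orders were computed with GFN2-xTB. On the side of N4, the optimised structure shows N4-H4 of length 1.12 Å at the saddle point, with a bond order of 0.67 for N4-H4. On the side of O11, the computed structure has O11-H2 of length 1.11 Å in the transition structure, with a bond order of 0.56 for O11-H2. What of the bonds to the heavy atoms next to these hydrogens? Here the computation finds a bond order of 1.13 for C3-O11 and a bond order of 1.37 for O7-C9.

That leaves the two bonds at the pyridone, whose bond orders are a bond order of 0.30 for N2-H2 and a bond order of 0.22 for H4-O7. And their lengths? The bond at N2 comes out with an N2-H2 distance of 1.41 Å in the transition state. The guess of 1.30 Å for N2-H2 ended up 0.11 Å too short. For the bond at O7, the optimised structure shows H4-O7 of length 1.46 Å at the saddle. The guess of 1.40 Å for H4-O7 turned out 0.06 Å too short. The potential was fitted to ωB97M-V in def2-TZVPD. One shift fitted to DFT on like steps lowered the energy of the saddle point by three tenths of a kcal/mol. Zero-point energy is left out of the electronic energies, while a hydrogen moves in this step.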